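The bonds to be made and broken stand between the labelled atoms of the reaction `COC(=O)[c:6]1c(=O)o[cH:9][cH:5][cH:3]1.FC(F)(F)[CH:1]=[CH2:7]>>COC(=O)[C@:6]12C(=O)O[C@H:9]([CH:5]=[CH:3]1)[C@@H:1](C(F)(F)F)[CH2:7]2`. The step drawn here, read from left to right, is a Diels-Alder reaction of a 2-pyrone with an alkene. Two bonds form, C6-C7 and C9-C1, and none breaks. The bonds that change their order lie in the two reactants. C6-C3 drops to a single bond, C5-C9 drops to a single bond, and C3-C5 rises to a double bond, all within the pyrone. C7-C1 of the alkene drops to a single bond. The pyrone is a six-membered lactone ring of five carbons and one oxygen, in which the atoms C6, C3, C5 and C9 make up the diene. At one end of the diene, C6 carries a methyl ester group and is bonded to the lactone carbonyl carbon. At the other end, C9 carries one hydrogen and is bonded to the ring oxygen. In the alkene, C1 carries the trifluoromethyl group and one hydrogen, and C7 is a methylene end. The product is a bicyclic lactone with a new six-membered carbocycle made of C6, C3, C5, C9, C1 and C7, and the lactone carbonyl carbon and ring oxygen bridge C6 and C9. C6 now bears four carbons, C9 bears hydrogen, oxygen and two carbons, C1 is bonded to C9 and C7 is bonded to C6. The geometries come from B3LYP-D3(BJ)/def2-SVP; the barriers, electronic energies in the gas phase, count from the separated molecules. Between B3LYP/def2-SVP and B3LYP-D3(BJ)/def2-SVP this step's barrier moves by -10.8 kcal/mol: from 25.5 kcal/mol to 14.7 kcal/mol. Over 180 steps of the class, computed alike, that change has a median of -12.4 kcal/mol; its middle eight tenths run from -13.5 kcal/mol to -11.0 kcal/mol: this step lies over the upper end of that span. The barrier at B3LYP-D3(BJ)/def2-SVP of a next step computed alike is estimated by its barrier at B3LYP/def2-SVP with the class's median added, give or take 1.4 kcal/mol: the sum lay that near in eight of ten or more of the steps counted. This step itself: 25.5 kcal/mol at B3LYP/def2-SVP against 14.7 kcal/mol at B3LYP-D3(BJ)/def2-SVP, 10.8 kcal/mol apart; with the median added 13.1 kcal/mol, 1.6 kcal/mol apart: outside the allowance. This step is one of the 180 steps counted.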